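How high is the barrier of the step `C/[C:2](=[C:9](\N)[C-:1](C)C)[NH+:5]=[CH2:8]>>C[C:2]1=[C:9](N)[C:1](C)(C)[CH2:8][NH:5]1`, and what does its saddle point look like?

The forecaster could see the structures, the bonds that change, the level and the medium, and it saw no number of the calculation. The drawing offers this much. The chain starts at C1, which bears two methyl groups and a formal negative charge. C1 is bonded to C9, which bears an amino group and is joined by a double bond to C2. C2 bears a methyl group and is bonded to N5, which carries a formal positive charge and a double bond to the methylene carbon C8. The two ends of this chain are C1 and C8. On the right of the arrow both formal charges are gone, and N5 bears a hydrogen. The product as drawn holds a five-membered ring. C1-C8 is the new bond, and C8-N5 drops to a single bond.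

The forecaster pictured C1 attacking the iminium carbon C8. It reasoned that the step would neutralize a separated pair of charges. The forecaster argued that such charges would have nowhere to go (a mistake, as conjugation spreads the negative charge over C1, C2 and C8), and that collapsing them into a covalent bond should release a great deal of energy. It assumed that the chain would already be held in a U shape, so that no costly rotation would be needed. The forecaster reasoned that the two methyl groups on C1 would make it more eager to react. The forecaster thought that the amino group on C9 would push electron density toward C1 and raise its nucleophilicity. It judged that C8 would be an unshielded electrophile of the most reactive kind, which is probably mistaken, as C8, though unshielded, is the end of an electron-rich azomethine ylide and not of an isolated iminium ion. The forecaster concluded that a step of this kind should come early on its path, with the new bond still long and the reactant largely intact. It expected the barrier to reflect mostly a slight bending of the chain and a partial loss of conjugation in the carbanion. The forecaster guessed one figure for the barrier and one for the C1-C8 distance at the transition state.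

Now to the calculation, beginning with the shape of the path. The path runs in one stage, and its saddle point has a single imaginary frequency of 267i cm-1. The new bond comes next. The calculation ends the path with C1-C8 at 1.55 Å at the product end of the path. Against that stands C1-C8 at 2.57 Å at the transition state; the forecast of 2.30 Å for C1-C8 came out 0.27 Å too short.

To read the bonds and the atoms, the charges are IAO charges and the bond orders are of Wiberg's kind, in the IAO basis, at B3LYP-D3(BJ)/def2-SVP. The forming link has a bond order of 0.35 for C1-C8 at the transition state, and C1-C8 has made 30% of its change in bond order. The old chain carries a bond order of 1.35 for C1-C9, a bond order of 1.31 for C8-N5 and a bond order of 1.35 for C9-C2. The atoms at the two ends of the new bond carry charges as well. The calculation pairs a charge of -0.06 e on C1 at the reactant end of the path with a charge of -0.05 e on C1 at the transition state. For the other end it pairs a charge of -0.36 e on C8 at the reactant end of the path with a charge of -0.29 e on C8 at the transition state. The blind forecast that the transition state would be early holds: this is an early transition state.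

Energy remains. Unless something else is named, an energy here is an electronic energy at M06-2X/def2-TZVP on geometries from B3LYP-D3(BJ)/def2-SVP in the gas phase, and a barrier is counted from the minimum at the reactant end of the path. Over the whole step the calculation arrives at a -44.0 kcal/mol reaction energy in electronic energy between the minima at the two ends of the path at M06-2X/def2-TZVP//B3LYP-D3(BJ)/def2-SVP in the gas phase. As for the climb, with the saddle point and the minima on both sides kept as optimised at B3LYP-D3(BJ)/def2-SVP, the barrier in electronic energy above the minimum at the reactant end of the path in the gas phase comes to 12.2 kcal/mol at B3LYP-D3(BJ)/def2-SVP, 12.0 kcal/mol at ωB97M-V/def2-TZVP and 13.6 kcal/mol at M06-2X/def2-TZVP. The blind forecast of 7.0 kcal/mol for the barrier in electronic energy above the minimum at the reactant end of the path at M06-2X/def2-TZVP//B3LYP-D3(BJ)/def2-SVP in the gas phase came out 6.6 kcal/mol too low.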